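Which bonds have to be made and which broken on the way through `CC(=O)OC[C:1](=[CH2:5])[CH-:9][N+:3]#[C:7]C>>CC(=O)OC[C:1]1=[CH:9][N:3]=[C:7](C)[CH2:5]1`? The step drawn here, read from left to right, is a 1,5-electrocyclisation of a C-vinyl nitrile ylide. You need one new bond: C7-C5 forms, and it joins the methylene end C5 to the methyl-bearing carbon C7. And what do you have to break? Look for a pair of atoms that is bonded on the left and apart on the right, and you find none. The drawn bond orders do change: C1-C5 drops to a single bond, C9-C1 rises to a double bond, and C7-N3 drops to a double bond.

Now, what is the molecule on the left? It is an open chain. C1 has its double bond to C5 and a single bond to C9, and it also carries an acetoxymethyl arm, in which a methylene group links C1 to the oxygen of an acetate ester. C9 has one hydrogen and the formal negative charge. N3, next to C9, has the formal positive charge and a triple bond to C7. And what stands on the right? A neutral five-membered ring with one nitrogen in it. In that ring, C7 carries the methyl group and is bonded to C5 and N3.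

Each reaction energy is taken between the reactant and the product, each at its lowest located minimum; both levels are run on one set of geometries, from B3LYP-D3(BJ)/def2-SVP; the comparison is of electronic energies in the gas phase. At B3LYP-D3(BJ)/def2-SVP this step's reaction energy is -39.4 kcal/mol; at ωB97M-V/def2-TZVP it is -49.3 kcal/mol, a shift of -9.9 kcal/mol. Among the 99 steps counted for this class, the same change of level shifts the reaction energy by -8.9 kcal/mol in the median, by -9.8 kcal/mol to -7.5 kcal/mol in eight of ten; among those counted, this step lies under that span. Given a further step of the class, the reaction energy at ωB97M-V/def2-TZVP is estimated as the one at B3LYP-D3(BJ)/def2-SVP less 8.9 kcal/mol, usually to within 1.4 kcal/mol, that span's farthest reach from its median; such a margin covers the move from one level to the other and says nothing of the error left at the second. Worked on this step, -39.4 kcal/mol less 8.9 kcal/mol makes -48.3 kcal/mol, against -49.3 kcal/mol at ωB97M-V/def2-TZVP, a gap of 1.0 kcal/mol, inside the margin; a step beyond the span's end nearer the median can still lie inside the margin, which is the span's longer side.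

How often such an estimate holds was counted on some computed cases of the class; for further cases it may hold less often.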